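In `O=[C:5]1[CH2:8][C@@H:1](Cl)[CH2:3]1`, a chlorine atom and one hydrogen sit on C1, the carbonyl oxygen sits on C5, and C3 and C8 are methylene groups with two hydrogens each. The molecule `O=[C:5]1[CH2:8][CH:1](Cl)[CH2:3]1` is a ketone whose four carbon atoms form a single four-membered ring. Read round the ring, the sequence is C5, C8, C1, C3 and back to C5. Each methylene group therefore stands between the carbonyl carbon and the chlorine-bearing carbon, and C1 and C5 share no bond. As drawn, C3 and C8 carry the same groups and have the same two neighbours; the labels are what tells them apart. Chlorine is the one substituent on the ring apart from the carbonyl oxygen, and every ring carbon is a reacting atom.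

The reaction as drawn is `O=[C:5]1[CH2:8][C@@H:1](Cl)[CH2:3]1>>O=[C:5]=[CH2:8].Cl[CH:1]=[CH2:3]`. In one step, C8-C1 breaks and C3-C5 breaks, which cuts the ring into two fragments of two carbons each. C8-C5 rises to a double bond, and C1-C3 rises to a double bond. The fragment of C5 and C8 keeps the carbonyl oxygen and becomes ketene, `[CH2:8]=[C:5]=O`: the oxygen stays on C5, and C8 is its methylene end with both of its hydrogens. The fragment of C1 and C3 becomes chloroethene, `[CH2:3]=[CH:1]Cl`: the chlorine and the hydrogen stay on C1, and C3 is the methylene end of the alkene. No substituent moves from one carbon to another. The carbonyl group and the chlorine thus end up in different molecules, and neither product holds a ring.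

For this reaction's class there is a card, counted over 32 reactions that we computed ourselves; as drawn, each is a [2+2] cycloreversion of a cyclobutanone to a ketene and an alkene, and each has a path that joins its two ends; all of them start from a 2-substituted cyclobutanone or a 3-substituted cyclobutanone. The level is ωB97M-V/def2-TZVP//B3LYP-D3(BJ)/def2-SVP in the gas phase, the energies are electronic, and a barrier counts from the minimum at the reactant end of the path. Eight of ten barriers of the card lie between 49.3 kcal/mol and 58.6 kcal/mol; the median is 55.2 kcal/mol. The card's test on itself: each member is left out in turn and given the median of the others; the mean absolute error is 3.6 kcal/mol, and 41% of the estimates lie within two kcal/mol. Left out in its turn, this reaction is given 55.1 kcal/mol. The barrier from the calculation itself is 57.8 kcal/mol. This barrier lies inside the span in which eight of ten of the card's barriers lie. The estimate came out 2.7 kcal/mol too low, a miss smaller than the card's mean error of 3.6 kcal/mol. At the saddle point, for C8-C1 the card's middle eight tenths run from 2.46 Å to 2.65 Å, the card's estimate is 2.58 Å, the calculated length 2.58 Å; for C3-C5 the card's middle eight tenths run from 1.68 Å to 1.81 Å, the card's estimate is 1.73 Å, the calculated length 1.70 Å. Judged by how far the bond changes have come, the transition state is central.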